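`C=[C:8]([CH:6]=O)[C@H:2](N)[OH:3]`

Which groups sit on and next to the reacting atoms? C2 carries an amino group and the hydroxyl oxygen O3, C6 is the carbon of an aldehyde group, and C8, which joins the two, bears a methylene group through a double bond: `C=[C:8]([CH:6]=O)[C@H:2](N)[OH:3]>>C=[C:8]=[CH:2]N.O=[CH:6][OH:3]`.

This step is classed by the bonds that change in it: a carbon-oxygen bond forms, a carbon-carbon bond breaks, a carbon-oxygen bond breaks and a carbon-carbon single bond becomes a double bond; the other members are steps that start from one molecule, taken from two public data sets and computed anew, that share this pattern. The class takes in which changing bonds share an atom and leaves out all else in a structure; in size the members go up to 10 non-hydrogen atoms.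

What is the reactant? It is one open-chain molecule with three carbons in a row, C2, C8 and C6, and a terminal methylene carbon on C8. C2 is a stereocentre, drawn with one configuration, and bears one hydrogen as well. C8 bears no hydrogen.

Which bonds change? The hydroxyl oxygen O3 passes from C2 to C6: C2-O3 breaks and C6-O3 forms. C8-C6 breaks, which cuts the aldehyde carbon from the chain, and C2-C8 rises to a double bond. At the saddle point, C2, C8, C6 and O3 form a ring of four atoms.

What is new in the products? The one chain gives two molecules. In `C=[C:8]=[CH:2]N`, an allene, C8 is doubly bonded to both C2 and its methylene carbon, and C2 bears the amino group and a hydrogen. In `O=[CH:6][OH:3]`, formic acid, C6 bears O3 as a hydroxyl group beside its doubly bonded oxygen and its hydrogen.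

Gas phase, electronic energies, barriers from the minimum at the reactant end of the path; the geometries come from B3LYP-D3(BJ)/def2-SVP.

Between B3LYP-D3(BJ)/def2-SVP and ωB97M-V/def2-TZVP this step's barrier moves by +1.7 kcal/mol: from 48.7 kcal/mol to 50.4 kcal/mol. Among the 343 steps of its class computed alike the median move is +3.6 kcal/mol; between +0.9 kcal/mol and +6.6 kcal/mol lie eight of ten: this step lies inside that span. What carries over to a next step computed alike is the barrier at B3LYP-D3(BJ)/def2-SVP plus the class's median, with an allowance of 3.0 kcal/mol, as an estimate of the barrier at ωB97M-V/def2-TZVP: eight of ten or more of the counted steps lay inside. Taken as it is, this step's barrier at B3LYP-D3(BJ)/def2-SVP misses the one at ωB97M-V/def2-TZVP by 1.7 kcal/mol; once the median is added the distance is 1.9 kcal/mol (the sum: 52.3 kcal/mol): within the allowance; here the barrier at B3LYP-D3(BJ)/def2-SVP taken as it is lies nearer than the sum. This step belongs to the 343 steps counted.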